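On seeing `C[C:6]1=[C:3](C)[C:7](=O)[C@H:9](C)N1` beside `C[C:3](=[C:7]=O)[C@@:6]1(C)N[C@H:9]1C`, the forecaster thought of a migration. It pictured the saturated carbon C9 swinging from the carbonyl carbon to the alkene carbon next to nitrogen in one motion.

The drawn structures fix what must happen. The reactant `C[C:3]1=[C:6](C)N[C@@H:9](C)[C:7]1=O` is a ring of five atoms in which nitrogen is bonded to C6 and to C9, and in which C7 carries the carbonyl oxygen and sits between C9 and C3. In the product `C[C:3](=[C:7]=O)[C@@:6]1(C)N[C@H:9]1C` nitrogen, C6 and C9 make up a ring of three atoms, and C3 hangs outside it as part of a ketene unit. C9-C7 breaks, and C9-C6 forms. C6-C3 drops to a single bond, and C7-C3 rises to a double bond. Methyl groups stand on C3, C6 and C9 throughout.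

The forecaster reasoned that the reactant enjoys conjugation of the nitrogen lone pair with the enone. It argued that the product gives this up for a small ring and a cumulated ketene. The step should therefore cost energy overall, and the forecaster inferred that the transition state would lie close to the product. The forecaster expected the migrating carbon to have to bridge its old and its new partner while the ring opens, and it reasoned that this would make the climb costly. The forecaster thought that nitrogen would give some help by stabilising positive character at C6. In the forecaster's view the new bond would already be fairly short at the saddle point, while the old bond would be stretched, with the small ring nearly closed.

Geometry is the place to begin with the computed results. The optimised reactant has C9-C7 measuring 1.55 Å at the reactant end of the path. At the saddle point, where the reacting atoms form a ring of four atoms, the optimised structure has C9-C6 measuring 2.03 Å at the transition state. On this distance, the forecast of 1.88 Å for C9-C6 was 0.15 Å too short, which counts as a hit. The same structure has C9-C7 measuring 2.66 Å. The forecast of 2.05 Å for C9-C7 was 0.61 Å too short. Once the small ring is closed, the calculation leaves C9-C6 measuring 1.50 Å at the product end of the path.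

How far has each bond come in electronic terms? A convention is needed for that question: the bond orders are of Wiberg's kind, in the IAO basis and the charges are IAO charges, at B3LYP-D3(BJ)/def2-SVP. By this count C9-C7 has covered 90% of the way to its product bond order at the transition state, and C9-C6 has covered 56% of the way to its product bond order. The two bonds that only change their order appear as C7-C3 with a bond order of 1.61 and C6-C3 with a bond order of 1.05. For the pair that forms and breaks, the two forming and breaking bonds have made 73% of their change in bond order on average. As to where the saddle point lies along the path, the blind forecast that the transition state would be late holds: the transition state is late.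

The energies remain, and they too need a convention: what follows is electronic energy at ωB97M-V/def2-TZVP on geometries from B3LYP-D3(BJ)/def2-SVP in the gas phase wherever nothing else is named, with each barrier counted from the minimum at the reactant end of the path. Between the five-membered ring and the ketene the calculation finds a reaction energy of 42.3 kcal/mol in electronic energy between the minima at the two ends of the path at ωB97M-V/def2-TZVP//B3LYP-D3(BJ)/def2-SVP in the gas phase. The climb to the saddle point comes out as a barrier of 90.0 kcal/mol in electronic energy above the minimum at the reactant end of the path at ωB97M-V/def2-TZVP//B3LYP-D3(BJ)/def2-SVP in the gas phase. Against that figure, the blind forecast of 50.0 kcal/mol for the barrier in electronic energy above the minimum at the reactant end of the path at ωB97M-V/def2-TZVP//B3LYP-D3(BJ)/def2-SVP in the gas phase was 40.0 kcal/mol too low.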